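Let us begin with what the forecaster could see, and what not. On the board were the two reactants, `CC(C)(O)[CH-:8]/[NH+:2]=[N:9]/C` and `[H][H]`, the product `CC(C)(O)[CH2:8][NH:2][NH:9]C`, the list of bonds that change, and the method. No number of the calculation was on the board.

We read the drawing ourselves. In the reactant C8 carries a formal negative charge and N2 a formal positive one, and N2 is drawn with a double bond to N9. The carbon next to C8 bears two methyl groups and a hydroxyl group, and N9 bears a methyl group. In the product every formal charge is gone. C8-Ha forms, N9-Hb forms and Hb-Ha breaks. The five reacting atoms C8, N2, N9, Hb and Ha make up a ring at the saddle point.

Now the forecast. The forecaster pictured the dihydrogen adding across the three atoms C8, N2 and N9 in one cyclic event. It reasoned that two strong new bonds and the quenching of the charges should make the step strongly exothermic. The forecaster argued that the substituents would change little overall. It thought that the small, nonpolar dihydrogen would have to be stretched a good deal before it polarises, so the climb was expected to be considerable but not prohibitive. From the expected release of energy the forecaster concluded that the transition state should be early, with both new bonds expected to be long. In its reasoning it expected C8-Ha to be the somewhat shorter of the two, since the forecaster thought the carbanion would pull hard, though its own forecast lengths make C8-Ha slightly the longer.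

We turn to the geometry. At the saddle point the calculation gives lengths of 1.72 Å for C8-Ha and 1.50 Å for N9-Hb and 0.93 Å for Hb-Ha at the transition state. The guess in the forecaster's reasoning that C8-Ha would be the shorter new bond does not hold. For the electronic side we need a convention: by bond order is meant the Wiberg bond order in the IAO basis, by charge the IAO charge, at B3LYP-D3(BJ)/def2-SVP on the data set's geometries. In that measure the calculation finds C8-Ha with a bond order of 0.33 at the transition state, N9-Hb with a bond order of 0.38 and Hb-Ha with a bond order of 0.56. The two bonds of the three-atom backbone come out as C8-N2 with a bond order of 1.32 and N2-N9 with a bond order of 1.20. On how far each new bond has come: C8-Ha has made 35% of its change in bond order, and N9-Hb has made 41% of its change in bond order. For the bond of the dihydrogen, Hb-Ha has made 44% of its change in bond order. On the average, the three forming and breaking bonds have made 40% of their change in bond order on average. The calculation also puts a charge of -0.08 e on Ha and a charge of 0.05 e on Hb.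

Next we ask how high the saddle point stands. For the energies, the level is B3LYP-D3/TZVP in the gas phase and the energies are given in electronic energy, unless something else is named; a barrier is counted from the separate reactants, each as the data set optimised it on its own. The RGD1 data set reports no path followed from this saddle point at a DFT level; it assigned the saddle point to this reaction with a trained classifier; the energies, at B3LYP-D3/TZVP, are the set's own, and the bond orders and charges are ours, at B3LYP-D3(BJ)/def2-SVP on the set's geometries. The calculation gives a 24.9 kcal/mol barrier in electronic energy at B3LYP-D3/TZVP in the gas phase (above the separate reactants, each as the data set optimised it on its own). For the balance of the two sides the calculation gives a reaction energy in electronic energy at B3LYP-D3/TZVP in the gas phase (between the molecules of the two sides, each as the data set optimised it on its own) that comes to -40.4 kcal/mol. For the way back it gives a 65.3 kcal/mol reverse barrier in electronic energy at B3LYP-D3/TZVP in the gas phase (above the product as the data set optimised it on its own).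

We close with the verdicts, item by item. On the barrier: the blind forecast of 24.0 kcal/mol for the barrier in electronic energy at B3LYP-D3/TZVP in the gas phase (above the separate reactants, each as the data set optimised it on its own) lies 0.9 kcal/mol under the calculated value and counts as a hit. On the carbon end of the ring: the blind forecast of 1.50 Å for C8-Ha at the transition state is 0.22 Å shorter than the calculated value. On the nitrogen end: the forecast of 1.45 Å for N9-Hb is 0.05 Å shorter than the calculated value and counts as a hit. On the look of the saddle point: the blind forecast that the transition state would be early does not hold: the saddle point is central.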